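On or next to the reacting atoms of this step stand an acetyl group, a methyl group and a methylene group carrying a trifluoromethyl group: `CC(=O)[C:9]#[N+:3][O-:2].C/[N:8]=[CH:1]/CC(F)(F)F>>CC(=O)[C:9]1=[N:3][O:2][C@@H:1](CC(F)(F)F)[N:8]1C`. As drawn, from left to right, this step is a 1,3-dipolar cycloaddition of a nitrile oxide to an imine.

In the nitrile oxide, the carbonyl carbon of the acetyl group is bonded directly to C9, and C9 is joined by a triple bond to N3. N3 carries a formal positive charge. O2, the terminal atom of the chain, is bonded to N3 alone and carries a formal negative charge. The three-atom chain has C9 and O2 as its two ends. In the imine, a double bond joins N8 and C1. N8 bears the methyl group. C1 bears one hydrogen and the methylene group, and the trifluoromethyl group stands on that methylene carbon, two bonds away from C1. Neither reactant contains a ring.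

Across the arrow, each end of the chain meets one atom of the imine double bond: C9-N8 forms and O2-C1 forms. In the same step, C9-N3 drops to a double bond and N8-C1 drops to a single bond. No bond within the acetyl, methyl or trifluoromethyl groups changes. What is new in the product is a five-membered ring, with three ring atoms from the nitrile oxide and two from the imine. C9 keeps the acetyl group, N8 keeps the methyl group, and C1, now bonded to O2, is a stereocentre drawn in one configuration. The product carries no formal charges.

Counted from the separated molecules: electronic energies, gas phase, geometries from B3LYP-D3(BJ)/def2-SVP throughout. This step's barrier is 11.7 kcal/mol at M06-2X/def2-TZVP and 9.3 kcal/mol at ωB97M-V/def2-TZVP: it moves by -2.4 kcal/mol. The class's own record, 50 steps computed alike: a median move of -2.6 kcal/mol, eight of ten from -3.4 kcal/mol to -1.6 kcal/mol: this step lies inside that span. What to allow for on a next step of this class computed alike: 1.0 kcal/mol around the barrier at M06-2X/def2-TZVP with the class's median added, as in eight of ten or more of these steps. For this step too the sum came within the allowance: 9.1 kcal/mol, 0.2 kcal/mol from its barrier at ωB97M-V/def2-TZVP; without the median added the miss is 2.4 kcal/mol; this step is itself among the 50 steps counted.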